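Read as drawn, the two partners place different groups beside their reacting atoms. In the nitrone `CC[N+:4](=[CH2:1])[O-:3]`, C1 is a methylene end bonded to N4, and N4 bears the ethyl group as well as the formally negative oxygen O3. C1 and O3 are the two reacting ends of this molecule, joined through N4. In the alkyne `c1cncc(C[C:6]#[CH:9])c1`, the terminal carbon C9 carries one hydrogen, while C6 carries a methylene group that leads to the pyridine ring. C6 and C9 are the two reacting ends of this partner, joined directly by the triple bond. That methylene group stands between the pyridine ring and the triple bond, so no atom of the ring is a reacting atom.

Either end of the nitrone can meet either end of the alkyne, and this sets up a fork. The substituted carbon at carbon path is drawn as `CC[N+:4](=[CH2:1])[O-:3].c1cncc(C[C:6]#[CH:9])c1>>CC[N:4]1[CH2:1][C:6](Cc2cccnc2)=[CH:9][O:3]1`. Here C1-C6 and O3-C9 form, giving `CCN1CC(Cc2cccnc2)=CO1`. The substituted carbon at oxygen path is drawn as `CC[N+:4](=[CH2:1])[O-:3].c1cncc(C[C:6]#[CH:9])c1>>CC[N:4]1[CH2:1][CH:9]=[C:6](Cc2cccnc2)[O:3]1`. Here C1-C9 and O3-C6 form, giving `CC[N:4]1[CH2:1][CH:9]=[C:6](Cc2cccnc2)[O:3]1`. Each product holds a five-membered ring with one nitrogen, one oxygen and three carbons. On both paths two bonds form, C1-N4 drops to a single bond, and the triple bond between C6 and C9 becomes a double bond. The paths differ in which alkyne carbon receives which end of the nitrone.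

Before any number was known, the forecaster reasoned that C9 would be the accessible end of the alkyne. It reasoned that C1 should go to that end and that the small oxygen O3 could reach C6. The forecaster argued that C6 with its alkyl group should bear partial positive character as O3 approached. Joining C1 to C6 should bring the ethyl group on N4 into contact with the pyridylmethyl group, and that contact should raise the barrier of that path. The forecaster judged that the pyridine ring would stand too remote to alter the ordering. The forecaster expected that the substituted carbon at oxygen path would have the lower barrier, and it guessed a size for the gap.

The setting, unless another is named: electronic energy, ωB97M-V/def2-TZVP//B3LYP-D3(BJ)/def2-SVP, the gas phase, with a barrier measured from the separated molecules. The blind forecast that the substituted carbon at oxygen path would have the lower barrier holds: the barrier in electronic energy above the separated molecules at ωB97M-V/def2-TZVP//B3LYP-D3(BJ)/def2-SVP in the gas phase on the substituted carbon at carbon path, 12.5 kcal/mol, is higher than that on the substituted carbon at oxygen path, 10.1 kcal/mol. On the size of that gap, the blind forecast of 2.0 kcal/mol for the gap by which the substituted carbon at oxygen path would lie below the other, both barriers taken in electronic energy above the separated molecules at ωB97M-V/def2-TZVP//B3LYP-D3(BJ)/def2-SVP in the gas phase, came out 0.4 kcal/mol too small, which counts as a hit.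

These barriers belong to two saddle points, and the structures of those points come next. At each of them the reacting atoms form a ring of five atoms. The calculation locates one saddle point with C1-C6 at 2.18 Å and O3-C9 at 2.11 Å at the transition state of the substituted carbon at carbon path. Its rival has C1-C9 at 2.16 Å and O3-C6 at 2.18 Å at the transition state of the substituted carbon at oxygen path.

Now the comparison of the two paths. The substituted carbon at oxygen path is favoured over the substituted carbon at carbon path, of the paths computed; the barrier in electronic energy above the separated molecules at ωB97M-V/def2-TZVP//B3LYP-D3(BJ)/def2-SVP in the gas phase of the substituted carbon at carbon path lies 2.4 kcal/mol above that of the substituted carbon at oxygen path.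

What distinguishes the two saddle points can be taken one question at a time. The bond orders are of Wiberg's kind, in the IAO basis, at B3LYP-D3(BJ)/def2-SVP. How far have the forming bonds come? The mean share of their change in bond order that the two forming bonds have made at the transition state of the substituted carbon at oxygen path, 31%, and that at the transition state of the substituted carbon at carbon path, 32%, are about the same. The transition state is early in both paths. And how evenly do the two forming bonds advance? The synchronicity at the transition state of the substituted carbon at oxygen path, 0.85, is smaller than that at the transition state of the substituted carbon at carbon path, 0.93. For one of the two paths the calculation adds a direct statement: at the transition state of the substituted carbon at carbon path, C1-C6 and O3-C9 are about equally far along.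

Turning from the saddle points to the two products, the reaction energy in electronic energy between the separate, relaxed molecules of the two sides at ωB97M-V/def2-TZVP//B3LYP-D3(BJ)/def2-SVP in the gas phase on the substituted carbon at carbon path, -51.1 kcal/mol, is higher than that on the substituted carbon at oxygen path, -53.2 kcal/mol. One last pair of barriers remains: the barrier in electronic energy above the separated molecules at B3LYP-D3(BJ)/def2-SVP in the gas phase on the substituted carbon at carbon path, 7.6 kcal/mol, is higher than that on the substituted carbon at oxygen path, 4.6 kcal/mol.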